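What happens in this rearrangement, and how high is its barrier?

Let us read the drawing group by group. Here is the reaction: `Cc1ccc([C:1](=O)[O:8]/[C:2](C)=[N:3]/C)cc1>>Cc1ccc([C:1](=O)[N:3](C)[C:2](C)=[O:8])cc1`. Both sides of the arrow hold the same atoms, so this is a rearrangement within one molecule.

On the left, C1 is a carbonyl carbon. It carries its own doubly bonded oxygen, a benzene ring with a methyl group at the para position, and a single bond to O8. O8 is the link to the other part of the molecule, through a single bond to C2. C2 carries a methyl group and a double bond to N3, and N3 carries a methyl group of its own. The chain of reacting atoms therefore runs C1, O8, C2, N3, with three bonds from one end to the other.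

Now look to the right of the arrow. C1 keeps its carbonyl oxygen and its ring, and its remaining bond goes to N3. N3 keeps its methyl group and is bonded to both C1 and C2. C2 keeps its methyl group, and its double bond goes to O8. O8 is now a carbonyl oxygen on C2 alone. The product has two carbonyl groups on a single nitrogen.

Read as a change of connections, C1 passes from O8 to N3, and the double bond at C2 passes from N3 to O8. One bond forms, one breaks, and two others change order. The benzene ring, its methyl group and the methyl groups on C2 and N3 keep their places on both sides of the arrow.

Each number in a solvent rests on single points at the gas-phase geometries, in electronic energy at B3LYP-D3(BJ)/def2-SVP, and is set against the gas phase; the barrier is counted from the minimum at the reactant end of the path; up to 0.5 kcal/mol counts as about the same.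

The calculation finds a barrier of 18.5 kcal/mol in the gas phase.

For acetonitrile, the conductor-like model lowers the barrier by 1.0 kcal/mol; SMD lowers it by 1.1 kcal/mol.

As drawn, the carbonyl oxygen on C1 stays doubly bonded to C1 on both sides of the arrow.

For toluene, the conductor-like model lowers the barrier by 0.6 kcal/mol; SMD lowers it by 1.1 kcal/mol.

Between the two solvents in the conductor-like model the barrier differs by 0.4 kcal/mol, which counts as about the same.

By charge is meant the IAO charge.

The labelled atoms are C1, the carbonyl carbon that carries the ring; O8, the oxygen between C1 and C2 on the left; C2, the carbon that carries a methyl group; and N3, the nitrogen that carries a methyl group; at them N3-C1 forms, O8-C1 breaks, C2-O8 rises to a double bond and C2-N3 drops to a single bond.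

The labelled atoms bear about as much charge, whatever its sign, at the transition state as at the reactant end of the path.

In every 100 steps computed alike whose labelled atoms bear about as much charge, signs aside, at the transition state, acetonitrile in the conductor-like model lowers the barrier in 46, raises it in 18 and leaves it about the same in 36: this step belongs to the 46 with the lower barrier; in SMD acetonitrile lowers this step's barrier.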